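`CO[C:5]1=[C:2](C=O)[CH2:8][N:6]=[N:3][CH2:1]1>>CO[C:5]([C:2](C=O)=[CH2:8])=[CH2:1].[N:6]#[N:3]`

`CO[C:5]1=[C:2](c2ccccn2)[CH2:8][N:6]=[N:3][CH2:1]1>>CO[C:5]([C:2](c1ccccn1)=[CH2:8])=[CH2:1].[N:6]#[N:3]`

One class holds both reactions shown: taken from left to right as drawn, either one is a retro-Diels-Alder loss of dinitrogen from a 3,6-dihydropyridazine to a diene.

A single group separates the two structures: the formyl member carries a formyl group on C2, and the 2-pyridyl member carries on that same atom a 2-pyridyl group, bonded through the ring carbon next to the ring nitrogen. The left-hand side of each reaction holds one molecule, a six-membered ring that runs C1, C5, C2, C8, N6, N3, with double bonds between C2 and C5 and between N3 and N6. The right-hand side holds two molecules: an open-chain diene and dinitrogen. Two bonds are gone, C8-N6 and C1-N3, and the ring with them. C8-C2 rises to a double bond, C5-C1 rises to a double bond, and C2-C5 drops to a single bond. N3-N6, drawn double on the left-hand side, is a triple bond on the right-hand side. The changed group sits on C2 on both sides, and C2 is itself an atom whose bonds change. C8, one end of a lost bond, is next to C2. C1, an end of the other lost bond, is further off, with C5 between it and C2.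

Either member's reaction energy is a difference between the separate, relaxed molecules of the two sides: right-hand side less left-hand side; what is compared throughout is the reaction energy at B3LYP-D3(BJ)/def2-SVP in the gas phase; the four numbers rest on the structures optimised at B3LYP-D3(BJ)/def2-SVP, on which the harmonic frequencies are computed at the same level; which member has the lower, that is the more negative, reaction energy is said only for differences above 1.0 kcal/mol; each free energy is that of ideal gases at 1 atm and 298.15 K; two product molecules have more free motion than the one reactant had, and only the free energy counts that gain of entropy.

For the reaction energy in electronic energy the calculation returns -31.2 kcal/mol for the formyl member and -30.1 kcal/mol for the 2-pyridyl member: a difference of 1.1 kcal/mol, and the formyl member lies lower.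

Taken in free energy, the reaction energy is -45.2 kcal/mol in the formyl member's case and -44.3 kcal/mol in the 2-pyridyl member's; with a difference of 0.9 kcal/mol no lower member is named.

On paper, the 2-pyridyl member's reaction forwards and the formyl member's backwards add up to an exchange, whose energy is the 2-pyridyl member's reaction energy less the formyl member's.

From electronic energy to free energy, -14.0 kcal/mol is the shift of the formyl member's reaction energy and -14.2 kcal/mol that of the 2-pyridyl member's: the difference goes from +1.1 kcal/mol to +0.9 kcal/mol, a change of 0.2 kcal/mol.

In this class, where 315 pairs of 253 reactions are counted, 0.4 kcal/mol is the median size of a difference's change, 14.8 kcal/mol that of a reaction energy's shift; in eight pairs out of ten the change is 0.8 kcal/mol or less; for the 240 pairs that can be ranked in electronic energy, the ranking in free energy is the same in 216, reversed in none and too close to call in 24; this pair was itself counted.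

On a further pair from this class, no correction is applied: the difference in electronic energy is taken over in free energy, and eight times out of ten that misses by 0.8 kcal/mol or less; in 216 of the 240 ranked pairs the lower member stays the same; single reaction energies are shifted at least twice as much, 14.8 kcal/mol against 0.4 kcal/mol in the median; the counts compare one setting with the other and give no verdict on the harmonic treatment.

This pair's own difference changes by 0.2 kcal/mol between the two settings, within the rule's 0.8 kcal/mol; the formyl member lies lower in electronic energy, while in free energy no lower member can be named.

How often such an estimate holds was counted on some computed cases of the class; for further cases it may hold less often.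

On the same geometries the more reliable ωB97M-V/def2-TZVP gives electronic reaction energies of -37.3 kcal/mol for the formyl member and -38.1 kcal/mol for the 2-pyridyl member. By those values the two reaction energies are too close to rank.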